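`[BH3-:3][NH3+:7].COC[C:1](c1cc(F)cc(F)c1)=[O:6]>>[BH2:3][NH2:7].COC[C@H:1](c1cc(F)cc(F)c1)[OH:6]`

`[BH3-:3][NH3+:7].COC[C:1](c1ccncc1)=[O:6]>>[BH2:3][NH2:7].COC[C@@H:1](c1ccncc1)[OH:6]`

Taken from left to right as drawn, each of the two reactions is a transfer of two hydrogens from an amine borane to a carbonyl group.

In the 3,5-difluorophenyl member and the 4-pyridyl member alike, the left-hand side holds the same amine borane, in which H3 stands on B3 and H7 on N7, with a formal negative charge on B3 and a formal positive charge on N7. Beside it stands a ketone whose carbonyl carbon C1 is double-bonded to O6 and bears a methoxymethyl group. The right-hand side of each reaction holds a neutral molecule made of B3, N7 and their remaining hydrogens, and a secondary alcohol. Two bonds are new on the right-hand side: H7-O6, which makes O6 a hydroxyl oxygen, and H3-C1. Two bonds are gone: H7-N7 and B3-H3. C1-O6 drops to a single bond, and C1 carries four different groups as drawn. The one group that is changed is the aromatic ring: a 3,5-difluorophenyl group in the 3,5-difluorophenyl member, a 4-pyridyl group in the 4-pyridyl member. On both sides of each reaction, this ring is bonded through a ring carbon directly to C1, an atom whose bonds change. The fluorine atoms stand meta to that ring carbon, and the ring nitrogen of the pyridyl group stands para to it.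

Reactants and products keep the structures optimised at B3LYP-D3(BJ)/def2-SVP, where their harmonic frequencies are computed as well; what is compared throughout is the reaction energy at B3LYP-D3(BJ)/def2-SVP in the gas phase; lower means more negative or less positive, and a lower member is named only where the two differ by more than 1.0 kcal/mol; for both members the reaction energy is taken between the separate, relaxed molecules of the two sides, right-hand side less left-hand side; free energy is meant at 298.15 K, with each molecule as an ideal gas at 1 atm.

Taken in electronic energy, the reaction energy is -19.7 kcal/mol in the 3,5-difluorophenyl member's case and -21.5 kcal/mol in the 4-pyridyl member's: a difference of 1.8 kcal/mol, and the 4-pyridyl member lies lower.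

In free energy the reaction energy of the 3,5-difluorophenyl member is -18.5 kcal/mol and that of the 4-pyridyl member -20.1 kcal/mol, so that the 4-pyridyl member lies 1.6 kcal/mol lower.

The difference, the 4-pyridyl member's reaction energy less the 3,5-difluorophenyl member's, is itself a reaction energy: that of a formal exchange, the 4-pyridyl member's reaction run forwards and the 3,5-difluorophenyl member's run backwards.

The step from electronic energy to free energy changes the reaction energy of the 3,5-difluorophenyl member by +1.2 kcal/mol and that of the 4-pyridyl member by +1.4 kcal/mol; that takes the difference from -1.8 kcal/mol to -1.6 kcal/mol: a change of 0.2 kcal/mol.

The count for this class covers 275 pairs built from 255 reactions: a pair's difference changes by a median of 0.4 kcal/mol, against 2.0 kcal/mol for a reaction energy alone, both as sizes; in eight pairs out of ten the change is 0.8 kcal/mol or less; of 200 pairs with a lower member in electronic energy, that member is still the lower in free energy in 186, the other one in none, and the call is too close in 14; this pair was itself counted for the class.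

On a further pair from this class, the difference in electronic energy is kept as the estimate in free energy, with 0.8 kcal/mol either way covering eight cases out of ten; of the 200 ranked pairs the ranking survives in 186; a difference changes by 0.4 kcal/mol in the median, a reaction energy on its own shifts by 2.0 kcal/mol: at least twice as much; the counts compare one setting with the other and give no verdict on the harmonic treatment.

For this pair the rule is off by 0.2 kcal/mol, a miss within the 0.8 kcal/mol that covers eight pairs in ten; and the 4-pyridyl member keeps the lower reaction energy from electronic energy to free energy.

How often such an estimate holds was counted on some computed cases of the class; for further cases it may hold less often.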